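Here is the reaction as drawn: `C=[C:6]([C:7](C)=[C:5]=N)[CH2:4]O>>[H]/N=[C:5](\[C:7](C)=[C:6]=C)[CH2:4]O`. Start with what sits where. On the left, C6 carries a methylene end through a double bond, the hydroxymethyl group through its carbon C4, and C7. C7 carries a methyl group and a double bond to C5, and C5 in turn has a double bond to a nitrogen with one hydrogen on it. On the right, the hydroxymethyl group sits on C5, next to that nitrogen, and C6 has two double bonds, one to C7 and one to the methylene end. So the hydroxymethyl group has moved from C6 to C5, across C7, and the methyl group has stayed on C7.

Four bonds are involved. C4-C5 forms and C4-C6 breaks. C6-C7 rises to a double bond, and C7-C5 drops to a single bond. The reacting atoms C4, C5, C7 and C6 form a ring of four atoms at the transition state.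

That leaves plain questions for a shift like this one. Where on the path does the transition state lie? How high is it? Do the two bonds at C4 change together or one after the other? Does the path stop anywhere on the way, or does it run through in one go?

For the numbers, two conventions. Unless something else is named, an energy here is an electronic energy at B3LYP-D3(BJ)/def2-SVP in the gas phase, and a barrier is counted from the minimum at the reactant end of the path. Bond orders are Wiberg bond orders in the IAO basis.

The thing to watch is C4 and its two distances, one to C6 and one to C5. 1% into the stretch of the path in which the bonds change, the electronic energy at B3LYP-D3(BJ)/def2-SVP in the gas phase stands at 30.4 kcal/mol above the minimum at the reactant end of the path; C4-C5 is 2.61 Å long (bond order 0.01), C4-C6 is 1.75 Å long (0.90).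

Now move on to the top of the pass and look at the same two distances again. The transition state lies at 54% of the stretch of the path in which the bonds change. 54% into the stretch of the path in which the bonds change, the electronic energy at B3LYP-D3(BJ)/def2-SVP in the gas phase stands at 79.7 kcal/mol above the minimum at the reactant end of the path; C4-C5 is 2.22 Å long (bond order 0.36), C4-C6 is 2.25 Å long (0.36).

The point at 54% of that stretch is not the path's end: its energy stands 79.9 kcal/mol above the minimum at the product end of the path. The calculation gives a reaction energy of -0.2 kcal/mol in electronic energy between the minima at the two ends of the path at B3LYP-D3(BJ)/def2-SVP in the gas phase.

How high, then, is the pass? The climb comes out as a barrier of 79.7 kcal/mol in electronic energy above the minimum at the reactant end of the path at B3LYP-D3(BJ)/def2-SVP in the gas phase, and as a barrier of 86.2 kcal/mol in electronic energy above the minimum at the reactant end of the path at ωB97M-V/def2-TZVP//B3LYP-D3(BJ)/def2-SVP in the gas phase.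

Back at the top, which of the two bonds at C4 has come further? At the transition state, C4-C5 is less advanced than C4-C6. Where on the stretch does each of them pass its midpoint? C4-C5 is half changed at 62% of the stretch of the path in which the bonds change, and C4-C6 is half changed at 46% of that stretch. Does the top sit nearer one end of all this bond change? Judged by how far the bond changes have come, the transition state is central. And does the path pause anywhere on the way? The path has a single stage.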